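`CC(N[CH:6](C)O)[CH:9]=[O:2]`

C6 bears a hydroxyl group, a methyl group, the hydrogen H6 and an amine nitrogen; C9 is the carbon of an aldehyde group, with one hydrogen of its own and a double bond to O2. The nitrogen is a secondary amine nitrogen, linked on one side to C6 and on the other to a carbon that bears a methyl group and C9. The whole molecule, `C[CH:6](O)NC(C)[CH:9]=[O:2]`, is an open-chain amino aldehyde, and C6 is a hemiaminal carbon. The step, drawn with labels, is `CC(N[CH:6](C)O)[CH:9]=[O:2]>>CC1N[C:6](C)(O)[CH:9]1[OH:2]`. Steps of two public data sets, computed anew, with the same pattern of forming, breaking and order-changing bonds between the same elements make up its class. One neutral molecule stands on each side of the arrow, with the same atoms on both sides, and the step is an isomerisation. Two bonds form and one breaks. C6-C9 forms and joins the hemiaminal carbon to the aldehyde carbon. C6-H6 breaks, and O2-H6 forms on the aldehyde oxygen. C9-O2 drops to a single bond. The nitrogen, the carbon next to it that links it to C9, and both methyl groups take part in none of these bond changes. At the saddle point the reacting atoms C6, H6, O2 and C9 form a ring of four atoms. The product, `CC1N[C:6](C)(O)[CH:9]1[OH:2]`, contains a new four-membered ring made up of the nitrogen, C6, C9 and the methyl-bearing carbon. C6 now bears no hydrogen, and its four bonds go to the hydroxyl group, the methyl group, the nitrogen and C9. C9 now carries a hydroxyl group of its own, built from O2 and H6, and the aldehyde group is gone.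
Geometries from B3LYP-D3(BJ)/def2-SVP; on them electronic energies in the gas phase, barriers from the minimum at the reactant end of the path. The barrier of this step: 86.1 kcal/mol at M06-2X/def2-TZVP; 85.1 kcal/mol at ωB97M-V/def2-TZVP; the move, -1.0 kcal/mol. The 95 steps of its class computed alike show -0.4 kcal/mol in the median for that change, eight of ten between -1.8 kcal/mol and +0.6 kcal/mol: this step lies inside that span. Between M06-2X/def2-TZVP and ωB97M-V/def2-TZVP the class's median move is small, -0.4 kcal/mol: on a next step of this class computed alike it is the allowance that counts: 1.4 kcal/mol around the barrier at M06-2X/def2-TZVP with the median added, as in eight of ten or more of these steps. For this step too the sum came within the allowance: 85.7 kcal/mol, 0.6 kcal/mol from its barrier at ωB97M-V/def2-TZVP; taken as it is, the barrier at M06-2X/def2-TZVP misses that at ωB97M-V/def2-TZVP by 1.0 kcal/mol; this step is itself among the 95 steps counted.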